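`O=[C:3]=[CH:1]F.FC(F)(F)c1cccc([CH:8]=[O:5])c1>>O=[C:3]1[C@@H:1](F)[C@H:8](c2cccc(C(F)(F)F)c2)[O:5]1`

`O=[C:3]=[CH:1]Br.FC(F)(F)c1cccc([CH:8]=[O:5])c1>>O=[C:3]1[C@H:1](Br)[C@@H:8](c2cccc(C(F)(F)F)c2)[O:5]1`

Read from left to right, both reactions drawn here are of one class: each is a [2+2] cycloaddition of a ketene with a carbonyl compound to a beta-lactone.

What stays the same in both reactions is the aldehyde, `FC(F)(F)c1cccc([CH:8]=[O:5])c1`: a benzene ring with a formyl group, whose carbon is C8 and whose oxygen is O5, and a trifluoromethyl group meta to it. The ketene skeleton is also shared. In the fluoro member and the bromo member alike, the ketene carbon C3 carries a doubly bonded oxygen and is doubly bonded to C1, and C1 bears one hydrogen and one halogen atom. The bond changes are the same in both members. C1-C8 forms, joining the halogen-bearing ketene carbon to the aldehyde carbon, and C3-O5 forms, joining the central ketene carbon to the aldehyde oxygen. All atoms stay connected: C1-C3 drops to a single bond, and C8-O5 drops to a single bond as well. The one group that is changed is the halogen: fluorine in the fluoro member, `O=[C:3]=[CH:1]F`, and bromine in the bromo member, `O=[C:3]=[CH:1]Br`. It sits directly on C1, an atom at which a new bond forms. Each product is a beta-lactone with a four-membered ring: `O=[C:3]1[O:5][C@@H:8](c2cccc(C(F)(F)F)c2)[C@@H:1]1F` in the fluoro member and `O=[C:3]1[O:5][C@H:8](c2cccc(C(F)(F)F)c2)[C@H:1]1Br` in the bromo member. The ring runs from C3 through C1, C8 and O5 back to C3. C3 keeps its doubly bonded oxygen, C1 bears the halogen, and C8 bears the aryl ring.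

The geometries come from the gas phase for both media; the barriers are given in electronic energy, all of them at B3LYP-D3(BJ)/def2-SVP; either member's barrier starts from the separated molecules; at 1.0 kcal/mol or less a gap counts as too close to call. In the gas phase, the fluoro member has a barrier of 5.7 kcal/mol and the bromo member one of 11.5 kcal/mol; between the two lies a gap of 5.8 kcal/mol, the fluoro member being the lower. For the fluoro member the barrier in a conductor-like polarizable continuum model of toluene is 5.3 kcal/mol, for the bromo member it is 10.3 kcal/mol; between the two lies a gap of 5.0 kcal/mol, the fluoro member being the lower. The barriers move by -0.4 kcal/mol for the fluoro member and by -1.2 kcal/mol for the bromo member between the gas phase and the conductor-like model of toluene; the gap, the bromo member's barrier less the fluoro member's, goes from +5.8 kcal/mol to +5.0 kcal/mol: a move of 0.8 kcal/mol. Across 458 counted pairs of 356 reactions in this class, 0.5 kcal/mol is the median size of a barrier's move and 0.3 kcal/mol that of a gap's; eight of ten gaps move by 0.7 kcal/mol or less; counted over the 335 pairs whose gap is called in the gas phase: the same order in the conductor-like model of toluene in 318, the other order in none, too close to call in 17; the count takes in this pair too. Should a further pair of this class come up, carry the gap over from the gas phase to the conductor-like model of toluene unchanged and allow 0.7 kcal/mol, which covers eight cases of ten; against a gap's 0.3 kcal/mol, a barrier's own median move is 0.5 kcal/mol: more, but not twice as much; the 0.7 kcal/mol comes from the spread of the gaps' moves and says nothing of the error of the continuum model. Here the gap moves by 0.8 kcal/mol, which is beyond the allowance of 0.7 kcal/mol; the order of the two holds, with the fluoro member the lower in the gas phase as in the conductor-like model of toluene.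

How often such an estimate holds was counted on some computed cases of the class; for further cases it may hold less often.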